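`CC(C)/[CH:9]=[N+:4](/C)[CH2-:6].Br[C:2]#[CH:1]>>CC(C)[C@@H:9]1[N:4](C)[CH2:6][C:2](Br)=[CH:1]1`

`C/[N+:4]([CH2-:6])=[CH:9]/[C:10](C)=[O:3].Br[C:2]#[CH:1]>>C[N:4]1[CH2:6][C:2](Br)=[CH:1][C@H:9]1[C:10](C)=[O:3]`

The pair shown is made of two reactions of a single class: from left to right as drawn, a 1,3-dipolar cycloaddition of an azomethine ylide to an alkyne each time.

Common to the isopropyl member and the acetyl member is the alkyne on the left-hand side, with bromine on C2 and hydrogen on C1, and the core of the azomethine ylide: N4 carries a methyl group and a formal positive charge, is doubly bonded to C9 and singly bonded to C6, and C6 is a methylene end with a formal negative charge. On the right-hand side of each reaction stands one molecule, a five-membered ring of C9, N4, C6, C2 and C1. It has two bonds that the left-hand side lacks: C9-C1 forms, and C6-C2 forms. No pair of atoms bonded on the left-hand side is parted on the right. The triple bond C1-C2 drops to a double bond, the double bond C9-N4 drops to a single bond, and the formal charges on N4 and C6 are gone. The one group that is changed stands on C9: an isopropyl group in the isopropyl member, an acetyl group in the acetyl member, with C10 as its carbonyl carbon, doubly bonded to O3. On both sides of each reaction this group is bonded directly to C9, an atom whose bonds change.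

One definition serves both members: right-hand side less left-hand side, taken between the separate, relaxed molecules of the two sides; which member has the lower, that is the more negative, reaction energy is said only for differences above 1.0 kcal/mol; what is compared throughout is the electronic reaction energy at B3LYP-D3(BJ)/def2-SVP; the same structures, those optimised in the gas phase, are used in both media.

Taken in the gas phase, the reaction energy is -93.6 kcal/mol in the isopropyl member's case and -75.0 kcal/mol in the acetyl member's: a difference of 18.6 kcal/mol, and the isopropyl member lies lower.

In a conductor-like polarizable continuum model of acetonitrile the reaction energy of the isopropyl member is -91.0 kcal/mol and that of the acetyl member -69.9 kcal/mol: the isopropyl member is lower in reaction energy by 21.1 kcal/mol.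

Subtracting the isopropyl member's reaction energy from the acetyl member's gives the energy of a formal exchange: the acetyl member's reaction forwards, the isopropyl member's backwards.

Putting the conductor-like model of acetonitrile in place of the gas phase shifts the isopropyl member's reaction energy by +2.6 kcal/mol and the acetyl member's by +5.1 kcal/mol; the difference was +18.6 kcal/mol and becomes +21.1 kcal/mol: a change of 2.5 kcal/mol.

For 545 pairs from 374 reactions of the class, by size, reaction energies shift by 4.2 kcal/mol in the median and differences change by 0.8 kcal/mol; eight in ten differences change by no more than 1.5 kcal/mol; a lower member is named in the gas phase in 468 pairs; in the conductor-like model of acetonitrile that member stays lower in 444, gives way in none, and the call is too close in 24; this pair is part of that count.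

Given a further pair from this class, the difference in the gas phase serves as the estimate in the conductor-like model of acetonitrile, to within 1.5 kcal/mol eight times out of ten; the lower member stays the lower in 444 of 468 pairs that can be ranked; one reaction energy alone shifts by 4.2 kcal/mol in the median, at least double the 0.8 kcal/mol of a difference; whether the continuum model is right in itself, these counts do not say.

The rule, applied to this pair, misses by 2.5 kcal/mol, outside the 1.5 kcal/mol allowed; the ranking is the same both times: the isopropyl member lies lower in the gas phase and in the conductor-like model of acetonitrile.

How often such an estimate holds was counted on some computed cases of the class; for further cases it may hold less often.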